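Notes on `CCO[C@@H:7]([CH:1]=[CH2:5])[O:8][C:3]#[N:2]>>CCO/[CH:7]=[CH:1]/[CH2:5][N:2]=[C:3]=[O:8]`: N2-C5 has to form and O8-C7 has to break. Those two are the bonds made and broken outright; everything else is a change of bond order.

Read the left side as a chain: C5, C1, C7, O8, C3, N2. C5 is the methylene end of the vinyl group and C1 is its inner carbon. C7 is the stereocentre, and it carries the vinyl group, the ethoxy group, a hydrogen and the oxygen O8. C3 and N2 are the carbon and nitrogen of the cyano group on O8, joined by a triple bond. So C5 and N2 are the two ends of the chain, and the new bond joins exactly these ends, while the old bond is cut in the middle, between O8 and C7.

Now the orders. C1-C5 drops to a single bond and C7-C1 rises to a double bond, so the alkene moves from C1 and C5 to C7 and C1. N2-C3 drops from a triple to a double bond and C3-O8 rises to a double bond, which gives the isocyanate, with C3 between N2 and O8. C5 ends as a methylene group bound to N2. C7 keeps the ethoxy group and its hydrogen and ends as an alkene carbon, so the stereocentre of the reactant is gone. The product is drawn with the ethoxy group and the methylene group trans across the alkene. No hydrogen changes its atom, and both structures are drawn neutral.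

At the saddle point the reacting atoms form a ring of six atoms: N2, C3, O8, C7, C1 and C5, in that order around the ring.

How high is this saddle point?

Energies are electronic, at B3LYP-D3(BJ)/def2-SVP; the barrier is counted from the minimum at the reactant end of the path; each number in a solvent rests on single points at the gas-phase geometries and is set against the gas phase; 0.5 kcal/mol or less counts as about the same.

The calculation gives the rearrangement a barrier of 5.9 kcal/mol in the gas phase.

In acetonitrile the conductor-like model lowers the barrier by 4.2 kcal/mol and SMD lowers it by 4.7 kcal/mol.

In toluene the conductor-like model lowers the barrier by 2.1 kcal/mol and SMD lowers it by 2.3 kcal/mol.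

In the conductor-like model the barrier comes out 2.1 kcal/mol lower in acetonitrile than in toluene.

Charges are IAO charges.

The labelled atoms are the nitrogen N2, carbon C3 and oxygen O8 of the cyanate group, the ethoxy-bearing carbon C7, and the vinyl carbons C1 and C5; at them N2-C5 forms, O8-C7 breaks, C3-O8 and C7-C1 rise to double bonds, N2-C3 drops from a triple to a double bond, and C1-C5 drops to a single bond.

At the transition state the labelled atoms bear 0.18 e more charge, signs aside, than at the reactant end of the path.

Of every 100 steps computed alike whose labelled atoms bear over 0.10 e more charge, signs aside, at the transition state, acetonitrile in the conductor-like model lowers the barrier in 64, leaves it about the same in 20 and raises it in 16: this step is one of the 64 with the lower barrier; in SMD acetonitrile lowers this step's barrier.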